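In `C[N:9]([SiH3:1])[C:6](c1cccc(F)c1)=[O:5]>>C/[N:9]=[C:6](\c1cccc(F)c1)[O:5][SiH3:1]`, the bond to be made is Si1-O5 and the bond to be broken is Si1-N9. The step drawn here, read from left to right, is a 1,3-shift of a silyl group from nitrogen to oxygen. The reactant is a tertiary amide whose nitrogen, N9, carries three groups: the silyl group, a methyl group and the carbonyl carbon C6. The silyl group is a silicon atom, Si1, with three hydrogens, and N9 is its fourth neighbour. C6 is double-bonded to the oxygen O5 and also carries a phenyl ring with a fluorine meta to C6. N9 and O5 are both bonded to C6 and not to each other, so Si1 passes between two atoms one carbon apart. The product is a silyl imidate. In it, Si1 is bonded to O5, and O5 links Si1 to C6. N9-C6 rises to a double bond and C6-O5 drops to a single bond. N9 now bears the methyl group and its double bond to C6. Both barriers are electronic energies in the gas phase, counted from the reactant at its lowest located minimum, on geometries from B3LYP-D3(BJ)/def2-SVP. The barrier of this step: 11.9 kcal/mol at B3LYP-D3(BJ)/def2-SVP; 11.3 kcal/mol at B3LYP-D3(BJ)/def2-TZVP; the move, -0.6 kcal/mol. In its class, 185 steps computed alike, the same change comes to -0.5 kcal/mol in the median and to between -0.9 kcal/mol and -0.2 kcal/mol in eight of ten: this step lies inside that span. For a next step of this class computed alike: add the class's median to the barrier at B3LYP-D3(BJ)/def2-SVP and allow for 0.4 kcal/mol: in eight of ten or more of these steps the sum lay that near the barrier at B3LYP-D3(BJ)/def2-TZVP. Left as it stands, this step's 11.9 kcal/mol at B3LYP-D3(BJ)/def2-SVP lies 0.6 kcal/mol from its barrier at B3LYP-D3(BJ)/def2-TZVP; with the median added the sum reads 11.4 kcal/mol and misses by 0.1 kcal/mol: within the allowance. This step is itself among the 185 steps counted.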